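At the reactant end of the path stand the two partners, and no bond joins them at this end. One is `CC(=O)[CH:1]=[N+:9]=[N-:2]`: C1 bears one hydrogen and an acetyl group and is doubly bonded to N9, which carries a formal positive charge and is doubly bonded in turn to N2, which carries a formal negative charge. The other is `COC[C:5](C)=[S:3]`: C5 holds a methyl group and a methoxymethyl group and is doubly bonded to S3. The step as drawn is `CC(=O)[CH:1]=[N+:9]=[N-:2].COC[C:5](C)=[S:3]>>COC[C@@:5]1(C)[N:2]=[N:9][C@H:1](C(C)=O)[S:3]1`. As drawn, from left to right, this step is a 1,3-dipolar cycloaddition of a diazo compound to a thiocarbonyl group. In the drawn product, C1 is bonded to S3 and N2 to C5, so the atoms C1, N9, N2, C5 and S3 close a ring of five atoms. S3 is then bonded to two carbons, C1 and C5, and each of these two carbons is a stereocentre as drawn. Two bonds form: C1-S3 and N2-C5. C1-N9 drops to a single bond, and S3-C5 drops to a single bond.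

The level is B3LYP-D3(BJ)/def2-SVP in the gas phase and the energies are given in electronic energy, unless something else is named; a barrier is counted from the complex of the two partners. By bond order is meant the Wiberg bond order in the IAO basis, by charge the IAO charge. Attention goes to C1-S3 and N2-C5: at 24% of the stretch of the path in which the bonds change the electronic energy at B3LYP-D3(BJ)/def2-SVP in the gas phase is 11.0 kcal/mol above the complex of the two partners, with C1-S3 at 2.70 Å (bond order 0.11), N2-C5 at 2.44 Å (0.12). Where does the transition state lie? The transition state comes at 49% of the stretch of the path in which the bonds change. The calculation gives a barrier of 15.1 kcal/mol in electronic energy above the complex of the two partners at B3LYP-D3(BJ)/def2-SVP in the gas phase. Beside that stands a barrier of 16.8 kcal/mol in electronic energy above the complex of the two partners at ωB97M-V/def2-TZVP//B3LYP-D3(BJ)/def2-SVP in the gas phase. At the transition state the reacting atoms form a ring of five atoms, and the arrangement at the carbonyl group on C1 is s-cis: its oxygen lies on the same side of its bond to C1 as the double bond C1-N9. How far have the two new bonds come at that point? The two forming bonds have made 36% of their change in bond order at the transition state, on average: by that measure (under 40% early, over 60% late) it is early; where it lies on the way, in per cent of the stretch, is another measure. And does one of the two new bonds run ahead of the other there? At the transition state, N2-C5 and C1-S3 are about equally far along. Do C1-S3 and N2-C5 change together or one after the other? Along the path C1-S3 and N2-C5 change together. C1-S3 reaches half of its change at 59% of the stretch of the path in which the bonds change, and N2-C5 reaches half of its change at 59% of that stretch. The path runs in one stage.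

On the other side of the barrier, the bonds to look at remain C1-S3 and N2-C5: at 99% of the stretch of the path in which the bonds change the electronic energy at B3LYP-D3(BJ)/def2-SVP in the gas phase is 7.8 kcal/mol below the complex of the two partners, with C1-S3 at 1.93 Å (bond order 0.90), N2-C5 at 1.55 Å (0.93). The point at 99% of that stretch is not the path's end: its energy stands 3.1 kcal/mol above the minimum at the product end of the path. The step has a reaction energy in electronic energy between the minima at the two ends of the path at B3LYP-D3(BJ)/def2-SVP in the gas phase that comes to -10.9 kcal/mol. With the geometries unchanged, a better level, ωB97M-V/def2-TZVP, gives this step a reaction energy of -18.3 kcal/mol.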